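Here is the problem as it is set: `O=[C:6](O)[NH2:1].C[C:7]1(C)C[CH:5]1[CH3:9]>>C[C:7](C)(C[CH:5]=[CH2:9])[C:6](=O)O.[NH3:1]`. We want the height of the barrier and, at the transition state, the lengths of the five bonds that form or break.

The saddle point and the energies are the RGD1 data set's: electronic energies at B3LYP-D3/TZVP in the gas phase, each side as the set optimised it, each molecule on its own. The set assigned the saddle point to this reaction with a trained classifier and reports no path followed from it at a DFT level. Bond orders (Wiberg, IAO basis) and IAO charges are ours, at B3LYP-D3(BJ)/def2-SVP on the set's geometries.

We begin with the drawn structures. The reactant `[CH3:9][CH:5]1C[C:7]1(C)C` is a three-membered ring in which C7 bears two methyl groups and C5 bears the methyl carbon C9. The other reactant is `[NH2:1][C:6](=O)O`, with N1 bonded to the carboxyl carbon C6. In the products C7-C6 is a new bond and H9-N1 is a new bond, whereas C7-C5 breaks, C9-H9 breaks and C6-N1 breaks. C5-C9 rises to a double bond. The reacting atoms form a ring of six at the saddle point.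

How high should this be? The forecaster reasoned that H9 comes off an unactivated carbon with a strong bond. It reasoned further that C7 carries four carbon substituents and would be awkward for C6 to approach. The forecaster thought that N1 shares its lone pair with the carbonyl group, so that it would be a reluctant leaving group until H9 arrives. Opening of the small ring and the new double bond were expected to help the product and do little for the barrier. The forecaster concluded that the barrier would lie above the range of ordinary pericyclic steps. It expected the new carbon-carbon contact to be long at the saddle point, and it pictured H9 as shared between carbon and nitrogen.

Now the climb itself, for which the calculation gives a barrier above the separate reactants that comes to 72.9 kcal/mol. The blind forecast of 72.0 kcal/mol for the barrier lies 0.9 kcal/mol under the calculated value and counts as a hit. Beside it stands a reaction energy that comes to -6.6 kcal/mol. For the way back that leaves a 79.4 kcal/mol reverse barrier above the separate products.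

Next we ask what the six-atom ring looks like. The optimised saddle point has lengths of 1.94 Å for C7-C6 and 1.85 Å for H9-N1 and 2.18 Å for C7-C5 and 1.13 Å for C9-H9 and 1.47 Å for C6-N1 at the transition state. On the carbon-carbon contact: the forecast of 2.20 Å for C7-C6 is 0.26 Å longer than the calculated value. As for the hydrogen, the forecast of 1.40 Å for H9-N1 is 0.45 Å shorter than the calculated value. How far has each of these two come in bond order? C7-C6 has made 59% of its change in bond order, and H9-N1 has made 14% of its change in bond order.

Answer: a barrier of 72.9 kcal/mol above the separate reactants at B3LYP-D3/TZVP; C7-C6 at 1.94 Å and H9-N1 at 1.85 Å and C7-C5 at 2.18 Å and C9-H9 at 1.13 Å and C6-N1 at 1.47 Å at the transition state. A second calculation, at the more reliable ωB97M-V/def2-TZVP//B3LYP-D3(BJ)/def2-SVP and with each molecule at its lowest located minimum, gives this step a forward barrier of 90.0 kcal/mol and a reaction energy of +4.2 kcal/mol. In electronic energy the step is therefore uphill, not downhill.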